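What the forecaster had in front of it were the structures, the bonds that change, the level of theory and the medium; it had no number from the calculation. The reaction as drawn is `Cc1ccc([C@@H:6]([CH:9]=[CH2:4])[O:2][C:8](C(F)(F)F)=[NH:1])cc1>>Cc1ccc(/[CH:6]=[CH:9]\[CH2:4][NH:1][C:8](C(F)(F)F)=[O:2])cc1`. As drawn, from left to right, this step is a [3,3]-sigmatropic rearrangement of an allylic imidate to an amide (the Overman type).

On the left-hand side, N1 is an imine nitrogen double-bonded to C8, and C8 also carries the trifluoromethyl group and O2. O2 is joined to C6, which bears a para-methylphenyl ring and a hydrogen. C6 is joined in turn to C9 of a terminal alkene whose far end is C4. Going to the right-hand side, O2-C6 breaks and N1-C4 forms. C8-O2 rises to a double bond and C6-C9 rises to a double bond, while N1-C8 drops to a single bond and C9-C4 drops to a single bond. The six atoms N1, C8, O2, C6, C9 and C4 make up the ring in which all of this happens. What cannot be read from the drawing is how high the barrier stands, how long the two changing bonds are at the saddle point, or how far along the path that saddle point lies.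

The forecaster reasoned that the methylphenyl ring on C6 would stabilise positive charge developing there as O2-C6 lengthens. The forecaster argued that the trifluoromethyl group on C8 would make O2 a better leaving group and N1 a weaker nucleophile. Both effects should favour a loose transition state, with N1-C4 and O2-C6 each stretched compared with a tight pericyclic core. The barrier was thought to reflect the entropic cost of organising the chair and the reorganisation of the bonds. The forecaster judged that the transition state would be central, since both bonds would be partly made or broken and the double bonds partly shifted.

Now to the calculation. The path runs in one stage, and its saddle point has a single imaginary frequency of 307i cm-1. The breaking bond enters the path as O2-C6 measuring 1.46 Å at the reactant end of the path and then appears as O2-C6 measuring 2.07 Å at the transition state. The forecast of 2.10 Å for O2-C6 is 0.03 Å longer than the calculated value and counts as a hit. For the forming bond the path ends with N1-C4 measuring 1.45 Å at the product end of the path, and the optimised saddle point has N1-C4 measuring 2.34 Å at the transition state. The forecast of 2.30 Å for N1-C4 is 0.04 Å shorter than the calculated value and counts as a hit.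

Energies come next: what follows is free energy (harmonic, 1 atm) at ωB97X-D/def2-TZVP on geometries from B3LYP-D3(BJ)/def2-SVP in the gas phase, with each barrier counted from the reactant at its lowest located minimum, wherever nothing else is named. The path computed for this step runs through the chair saddle point. Between the two ends of the step the calculation places a -17.8 kcal/mol reaction energy in free energy (harmonic, 1 atm) between the reactant and the product, each at its lowest located minimum at ωB97X-D/def2-TZVP//B3LYP-D3(BJ)/def2-SVP in the gas phase. To get across, the step has to pass a barrier that comes to 36.8 kcal/mol in free energy (harmonic, 1 atm) above the reactant at its lowest located minimum at ωB97X-D/def2-TZVP//B3LYP-D3(BJ)/def2-SVP in the gas phase. The blind forecast of 27.0 kcal/mol for the barrier in free energy (harmonic, 1 atm) above the reactant at its lowest located minimum at ωB97X-D/def2-TZVP//B3LYP-D3(BJ)/def2-SVP in the gas phase lies 9.8 kcal/mol under the calculated value.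

For the bonding at the saddle point, charges are IAO charges and bond orders are Wiberg bond orders in the IAO basis, at B3LYP-D3(BJ)/def2-SVP. The two bonds at the heart of the step stand at N1-C4 with a bond order of 0.23 at the transition state and O2-C6 with a bond order of 0.30. Two further ring bonds come as C8-O2 with a bond order of 1.39 and C6-C9 with a bond order of 1.33. Another two come as N1-C8 with a bond order of 1.57 and C9-C4 with a bond order of 1.59. Along the reaction coordinate, N1-C4 makes up 52% of the stretching of the two forming and breaking bonds in the imaginary mode, and O2-C6 makes up 48% of the stretching of the two forming and breaking bonds in the imaginary mode. Measured against the two ends of the path, N1-C4 has made 23% of its change in bond order at the transition state, and O2-C6 has made 65% of its change in bond order. Along the path N1-C4 lags behind O2-C6. On average the two forming and breaking bonds stand at 44% of their change in bond order at the transition state, with a synchronicity of 0.52 at the transition state. The blind forecast that the transition state would be central holds: this is a central transition state.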